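In `FC(F)(F)[C:8]1=[CH:4][C@@H:2](F)[O:9]1>>FC(F)(F)[C:8](/[CH:4]=[CH:2]/F)=[O:9]`, the bond to be broken is O9-C2. As drawn, from left to right, this step is a four-electron ring opening of a 2H-oxete. On the left stands a four-membered ring of O9, C8, C4 and C2, with a double bond between C8 and C4. C8 carries the trifluoromethyl group, C4 one hydrogen, and C2 one hydrogen and one fluorine; C2 is a stereocentre as drawn. On the right stands an open-chain ketone. The break leaves O9 bonded to C8 alone, and no new bond joins atoms that were apart. O9-C8 rises to a double bond, the carbonyl of the ketone. C8-C4 drops to a single bond. C4-C2 rises to a double bond, drawn with C8 and the fluorine on opposite sides of it. C2 is an alkene carbon in the product and no stereocentre. The geometries come from B3LYP-D3(BJ)/def2-SVP and stay the same at both levels; each reaction energy is taken between the reactant and the product, each at its lowest located minimum; the comparison is of electronic energies in the gas phase. At B3LYP-D3(BJ)/def2-SVP this step's reaction energy is -27.3 kcal/mol; at B3LYP-D3(BJ)/def2-TZVP it is -27.6 kcal/mol, a shift of -0.3 kcal/mol. In this class, with 319 steps counted, the median shift is -0.9 kcal/mol, with eight of ten between -1.8 kcal/mol and -0.1 kcal/mol; this step, one of those counted, lies inside that span. Given a further step of the class, the reaction energy at B3LYP-D3(BJ)/def2-TZVP is estimated as the one at B3LYP-D3(BJ)/def2-SVP less 0.9 kcal/mol, with a margin of 0.9 kcal/mol, that span's farthest reach from its median; that margin is on the change of level alone. For this step the rule yields -27.3 kcal/mol less 0.9 kcal/mol, that is -28.2 kcal/mol, where B3LYP-D3(BJ)/def2-TZVP gives -27.6 kcal/mol; the difference, 0.6 kcal/mol, is inside the margin.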